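How do I read this reaction, from the two molecules on the left to the ring on the right?

Good question, and the patient way is to start at the reactant end, with the two molecules as they are drawn: `CC(=O)[N-:8]/[N+:2](C)=[N:6]/C.O=[N+]([O-])[CH:1]=[CH2:7]>>CC(=O)[N:8]1[N:2](C)[N:6](C)[CH2:7][C@H:1]1[N+](=O)[O-]`. The step drawn here, read from left to right, is a 1,3-dipolar cycloaddition of an azimine to an alkene.

Take the azimine chain atom by atom. N8 carries the acetyl group and a formal negative charge. N2, in the middle of the chain, carries a methyl group and a formal positive charge. N6 carries the other methyl group and is joined to N2 by a double bond. On the alkene, C1 bears the nitro group, and C7 is the methylene end, joined to C1 by the double bond.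

Now compare the right-hand side. N6 is bonded to C7 there, and N8 is bonded to C1. Two bonds form, then, and each end of the chain is bonded to one carbon of the alkene. N6-N2 drops to a single bond, and C7-C1 drops to a single bond. The three nitrogens and the two carbons are joined into a ring of five atoms, and the nitro group stays on C1, next to N8.

Two conventions apply from here on. What follows is electronic energy at B3LYP-D3(BJ)/def2-SVP in the gas phase, with each barrier counted from the complex of the two partners, wherever nothing else is named. In the same way, by bond order is meant the Wiberg bond order in the IAO basis, by charge the IAO charge.

Look at the atom pairs N6 with C7 and N8 with C1: once 2% of the stretch of the path in which the bonds change lies behind, the electronic energy at B3LYP-D3(BJ)/def2-SVP in the gas phase has come to 2.6 kcal/mol above the complex of the two partners; N6-C7 measures 2.55 Å (bond order 0.08), N8-C1 measures 2.69 Å (0.05).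

Where on the path does the transition state lie? 43% of the stretch of the path in which the bonds change lies before the transition state. At that point the calculation gives a 9.7 kcal/mol barrier in electronic energy above the complex of the two partners at B3LYP-D3(BJ)/def2-SVP in the gas phase. Beside it stands a 15.1 kcal/mol barrier in electronic energy above the complex of the two partners at ωB97M-V/def2-TZVP//B3LYP-D3(BJ)/def2-SVP in the gas phase.

How far have N6-C7 and N8-C1 come there? Once 43% of the stretch of the path in which the bonds change lies behind, the electronic energy at B3LYP-D3(BJ)/def2-SVP in the gas phase has come to 9.7 kcal/mol above the complex of the two partners; N6-C7 measures 1.90 Å (bond order 0.50), N8-C1 measures 2.34 Å (0.24). Which of the two is further along? At the transition state, N6-C7 is further along than N8-C1. Is this transition state early or late? Early or late is judged here by the bond orders: on average the two forming bonds have come 36% of their way at the transition state (early under 40%, late over 60%), which makes it early; the place on the way, in per cent of the stretch, is a second measure.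

Do the two new bonds change together or one after the other? Along the path N8-C1 lags behind N6-C7. At which places does each reach its midpoint? N6-C7 is half changed at 43% of the stretch of the path in which the bonds change, and N8-C1 is half changed at 70% of that stretch. The path has a single stage.

Turn once again to N6-C7 and N8-C1: once 97% of the stretch of the path in which the bonds change lies behind, the electronic energy at B3LYP-D3(BJ)/def2-SVP in the gas phase has come to 17.9 kcal/mol below the complex of the two partners; N6-C7 measures 1.47 Å (bond order 0.98), N8-C1 measures 1.57 Å (0.92). The path goes on beyond the point at 97% of that stretch: the energy there is still 13.6 kcal/mol above the minimum at the product end of the path. For the whole step, the calculation gives a -31.5 kcal/mol reaction energy in electronic energy between the minima at the two ends of the path at B3LYP-D3(BJ)/def2-SVP in the gas phase.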